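Start with what the forecaster had in front of it: the structures, the bonds that change, and the question asked. It had no number from the calculation and no geometry of any point on the path. You get the same view here: `[CH3:9][OH:4].CCO[C@H](C)[CH:1]=[O:7]>>[CH2:9]=[O:4].CCO[C@H](C)[CH2:1][OH:7]`.

As drawn, from left to right, this step is an uncatalysed transfer of two hydrogens from an alcohol to a carbonyl group.

Partner A is `[CH3:9][OH:4]`, which bears C9, O4, H4 and H9, and partner B is `CCO[C@H](C)[CH:1]=[O:7]`, which bears C1 and O7.

Read the drawing with me. H9 sits on C9 on the left and on C1 on the right. H4 sits on O4 on the left and on O7 on the right. So H9-C9 and O4-H4 break, while H9-C1 and H4-O7 form. C9-O4 rises to a double bond, and C1-O7 drops to a single bond. The carbon next to C1 carries an ethoxy group and a methyl group, and neither group takes part in the bonds on our list.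

How hard should all this be? The forecaster argued that the step would run uphill, since turning partner A into its carbonyl product should cost more than partner B would gain. The forecaster reasoned that no catalyst, metal or solvent would be there to share charge, and it inferred its figure for the barrier from that. Where should the transition state sit? The forecaster concluded that an uphill step should displace it toward the product, so it would be late. The forecaster expected H9-C1 to be fairly short at that point, and it expected O4-H4 to be well stretched.

Now to the calculation, and begin with the geometry. The saddle point has a single imaginary frequency of 1476i cm-1, and the path runs in one stage.

Take the bond at C1. The path ends with H9-C1 at 1.11 Å at the product end of the path, and the optimised saddle point has H9-C1 at 1.33 Å at the transition state. The forecast of 1.32 Å for H9-C1 proved 0.01 Å too short, which counts as a hit.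

On the oxygen side, the path begins with O4-H4 at 0.97 Å at the reactant end of the path and passes through O4-H4 at 1.20 Å at the transition state. The forecast of 1.18 Å for O4-H4 proved 0.02 Å too short, which counts as a hit.

And the other two bonds? The same structure has H4-O7 at 1.18 Å and H9-C9 at 1.35 Å.

How far has each bond come? For that you need a measure of bonding, and the bond orders are of Wiberg's kind, in the IAO basis and the charges are IAO charges, at B3LYP-D3(BJ)/def2-SVP. Look at the two bonds that form and the two that break, pair by pair. The bond order of H9-C1 at the transition state, 0.47, and that of H4-O7, 0.45, are about the same, and the bond order of H9-C9 at the transition state, 0.46, and that of O4-H4, 0.42, are about the same. The four forming and breaking bonds have made 52% of their change in bond order on average at the transition state. The blind forecast that the transition state would be late does not hold: the transition state is central. H9-C1, H4-O7, H9-C9 and O4-H4 are about equally far along at the transition state.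

What about the charge between the two molecules? Partner A has given up 0.21 e of charge at the transition state, and partner B has taken up 0.21 e of charge at the transition state. Now set the frontier orbitals beside that: the gap from the HOMO of partner A to the LUMO of partner B at B3LYP-D3(BJ)/def2-SVP, 6.4 eV, is smaller than the gap from the HOMO of partner B to the LUMO of partner A at B3LYP-D3(BJ)/def2-SVP, 8.5 eV.

That leaves the energy, and energies are given in electronic energy at ωB97M-V/def2-TZVP//B3LYP-D3(BJ)/def2-SVP in the gas phase and a barrier is counted from the complex of the two partners, unless something else is named. Compare the two ends of the path first, where the calculation has a reaction energy of 1.4 kcal/mol in electronic energy between the minima at the two ends of the path at ωB97M-V/def2-TZVP//B3LYP-D3(BJ)/def2-SVP in the gas phase.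

What does it cost to bend the molecules into their shapes at the saddle point? The electronic distortion energy of partner A at B3LYP-D3(BJ)/def2-SVP in the gas phase, 49.3 kcal/mol, is larger than that of partner B, 15.0 kcal/mol. Against that stands an electronic interaction energy of -45.3 kcal/mol between the two distorted partners at the transition state at B3LYP-D3(BJ)/def2-SVP in the gas phase.

So how high is the climb? One count of it is a 19.1 kcal/mol barrier in electronic energy above the separated molecules at B3LYP-D3(BJ)/def2-SVP in the gas phase. The second count is a 33.7 kcal/mol barrier in electronic energy above the complex of the two partners at ωB97M-V/def2-TZVP//B3LYP-D3(BJ)/def2-SVP in the gas phase. The blind forecast of 40.0 kcal/mol for the barrier in electronic energy above the complex of the two partners at ωB97M-V/def2-TZVP//B3LYP-D3(BJ)/def2-SVP in the gas phase proved 6.3 kcal/mol too high.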